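`CC[C:4]#[N+:2][CH2-:8].C[Se][CH:1]=[CH2:6]>>CC[C:4]1=[N:2][CH2:8][CH2:6][C@@H:1]1[Se]C`

`CC[C:4]#[N+:2][CH2-:8].CC(=O)O[CH:1]=[CH2:6]>>CC[C:4]1=[N:2][CH2:8][CH2:6][C@H:1]1OC(C)=O`

The pair shown is made of two reactions of a single class: each time, from left to right as drawn, a 1,3-dipolar cycloaddition of a nitrile ylide to an alkene.

The single change between the two structures is the group on C1: in the methylseleno member it is the methylseleno group, bonded to C1 through selenium, and in the acetoxy member it is the acetoxy group, bonded to C1 through its ester oxygen. On the left-hand side of each reaction stand two separate molecules. One is the nitrile ylide, identical in both members: C8 is a methylene end with a formal negative charge, N2 has a formal positive charge, and C4 bears an ethyl group. The other is the alkene, with C1 doubly bonded to the terminal carbon C6. On the right-hand side stands one molecule, with a five-membered ring and no formal charges. The ring runs through C1, C4, N2, C8 and C6. Two bonds form: C4-C1 and C8-C6. C1-C6 drops to a single bond. The carbon-nitrogen triple bond of the ylide is a double bond in the ring, and no bond is lost outright. The changed group sits on C1 on both sides, directly on an atom whose bonds change: at the left C1 is an alkene carbon, at the right a ring carbon bonded to C4 and C6.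

The four numbers rest on the structures optimised in the gas phase; neither the kind of energy nor the level changes: each number is an electronic reaction energy at B3LYP-D3(BJ)/def2-SVP; lower means further towards the negative; at 1.0 kcal/mol or less apart, two reaction energies are too close to call; both reaction energies are defined alike: the difference between the separate, relaxed molecules of the two sides, with the left-hand side subtracted.

In the gas phase, -74.0 kcal/mol is computed as the reaction energy of the methylseleno member, -72.1 kcal/mol as that of the acetoxy member: a difference of 1.9 kcal/mol, and the methylseleno member lies lower.

The methylseleno member has a reaction energy of -73.0 kcal/mol in a conductor-like polarizable continuum model of acetonitrile, the acetoxy member one of -71.7 kcal/mol: a difference of 1.3 kcal/mol, and the methylseleno member lies lower.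

Run the acetoxy member's reaction forwards and the methylseleno member's backwards, on paper: the energy of that exchange is the acetoxy member's reaction energy less the methylseleno member's.

From the gas phase to the conductor-like model of acetonitrile, +1.0 kcal/mol is the shift of the methylseleno member's reaction energy and +0.4 kcal/mol that of the acetoxy member's; that takes the difference from +1.9 kcal/mol to +1.3 kcal/mol: a change of 0.6 kcal/mol.

The count for this class covers 328 pairs built from 315 reactions: signs aside, the median is 0.5 kcal/mol for a reaction energy's shift and 0.4 kcal/mol for a difference's change, and 0.7 kcal/mol bounds the change in eight pairs out of ten; a lower member can be named in the gas phase in 225 pairs: in the conductor-like model of acetonitrile the same member is lower in 216, the other in none, and the call is too close in 9; this pair was itself counted for the class.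

For a pair of the class that was not counted, take the difference in the conductor-like model of acetonitrile to be its value in the gas phase: within 0.7 kcal/mol of that value eight times out of ten; the lower member stays the lower in 216 of 225 pairs that can be ranked; a difference changes by 0.4 kcal/mol in the median, a reaction energy on its own shifts by 0.5 kcal/mol: more, though not twice as much; the 0.7 kcal/mol reflects how the differences scatter, not how accurate the continuum model is.

In this pair the difference changes by 0.6 kcal/mol, within the rule's 0.7 kcal/mol; the ranking is the same both times: the methylseleno member lies lower in the gas phase and in the conductor-like model of acetonitrile.

How often such an estimate holds was counted on some computed cases of the class; for further cases it may hold less often.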